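From the structures in `COc1cc(C[CH:9]=[CH2:4])ccc1OC(=O)c1ccncc1.C1CCC([C:1]#[N+:8][O-:6])CC1>>COc1cc(C[C@@H:9]2[CH2:4][C:1](C3CCCCC3)=[N:8][O:6]2)ccc1OC(=O)c1ccncc1` the forecaster reasoned that both new bonds would form in a single step, at unequal rates. This is a cycloaddition of a nitrile oxide to a terminal alkene. The forecaster was shown the structures, the changing bonds, the method and what was asked, and no number.

In the substrate the double bond C4-C9 belongs to a three-carbon chain on the aromatic ring: C4 is a terminal methylene carbon, and C9 carries one hydrogen and the methylene group joined to that ring. The same ring bears a methoxy group and an ester group, and the ester links it to a pyridine ring. In the cyclohexyl nitrile oxide, C1 carries the cyclohexyl ring and is triple-bonded to N8. N8 is bonded to O6, with a positive formal charge on N8 and a negative one on O6. The drawing closes C4-C1 and C9-O6. In the product C4-C9 is drawn as a single bond and C1-N8 as a double bond. The product holds a new five-membered ring.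

The forecaster judged the alkene to be essentially unactivated. It reasoned that the aromatic ring, the ester group and the pyridine ring were too remote to affect the reacting orbitals. The forecaster judged the cyclohexyl group a mild donor. The barrier should mainly reflect bending the dipole and slightly distorting the alkene. Long-range attraction in this fairly large system should lower the barrier somewhat below that of simple alkyl partners. The forecaster reasoned that C4-C1 should be the shorter new bond at the saddle point, since C4 would be unhindered. The forecaster expected C9-O6 to be the longer one, since C9 would be less accessible and the oxygen terminus would form its bond later.

The origin of the energies and coordinates is a neural network potential, OrbMol v2. The potential was fitted to ωB97M-V with def2-TZVPD. A small network trained on like steps at the potential's target DFT level corrected geometries and energies alike. The scale is gas-phase electronic energy, from the separated molecules. The computation gives a 5.0 kcal/mol barrier. The blind guess of 10.0 kcal/mol for the barrier proved 5.0 kcal/mol too high. For the step as a whole there is a -56.6 kcal/mol reaction energy between the separate, relaxed molecules of both sides. The barrier rests on a single initial conformer.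

Next comes the bonding at the transition state. Charges and Wiberg bond orders were taken from GFN2-xTB. The transition state shows a C4-C1 bond order of 0.26 in the transition state and a C9-O6 bond order of 0.18. The same structure has a C4-C9 bond order of 1.70, a C1-N8 bond order of 2.12 and an N8-O6 bond order of 1.34.

The product carries C4-C1 measuring 1.50 Å at the path's product end and a C9-O6 distance of 1.45 Å at the product end of the path. The transition state itself has C4-C1 measuring 2.16 Å at the saddle. The guess of 2.25 Å for C4-C1 turned out 0.09 Å too long. For the carbon-oxygen bond the computed structure has C9-O6 of length 2.33 Å at the saddle point. The guess of 2.40 Å for C9-O6 turned out 0.07 Å too long.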